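In `CCO[C:2]1=[C:9](Cl)[C@@H:3]2CC[C@H:7]1[C:5]2=[O:1]` the ethoxy group sits on C2 and the chlorine on C9, the two ends of the ring double bond. C9 is joined to the bridgehead C3, and C2 to the bridgehead C7. A two-carbon chain links the bridgeheads on one side, and the ketone carbon C5, carrying O1, links them on the other. Neither group stands on a bridgehead or on C5. The reaction as drawn is `CCO[C:2]1=[C:9](Cl)[C@@H:3]2CC[C@H:7]1[C:5]2=[O:1]>>CCO[C:2]1=[CH:7]CC[CH:3]=[C:9]1Cl.[C-:5]#[O+:1]`.

As drawn, from left to right, this step is a cheletropic loss of carbon monoxide from a cyclic ketone to a diene.

Reading the two sides, C3-C5 breaks and C7-C5 breaks. C3-C9 rises to a double bond, C2-C7 rises to a double bond, C5-O1 rises to a triple bond, and C9-C2 drops to a single bond.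

The forecaster reasoned that both bonds to C5 would break in one concerted step. It argued that the ethoxy group should ease the barrier slightly and that the chlorine should be roughly neutral. The forecaster reasoned that neither group sat on a breaking bond, so the barrier should stay close to that of the unsubstituted ketone. It expected some cost from the alkene having to stretch toward both breaking bonds. The forecaster expected the loss of carbon monoxide to yield a conjugated diene and a clearly downhill balance in electronic energy. It reasoned that the gain should stay moderate, since strong bonds would be traded for the triple bond of carbon monoxide and one new double bond.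

Now for the height of the climb. What follows is electronic energy at ωB97M-V/def2-TZVP on geometries from B3LYP-D3(BJ)/def2-SVP in the gas phase wherever nothing else is named, with each barrier counted from the reactant at its lowest located minimum. For this saddle point, the calculation has a barrier in electronic energy above the reactant at its lowest located minimum at ωB97M-V/def2-TZVP//B3LYP-D3(BJ)/def2-SVP in the gas phase that comes to 38.7 kcal/mol. The blind forecast of 32.0 kcal/mol for the barrier in electronic energy above the reactant at its lowest located minimum at ωB97M-V/def2-TZVP//B3LYP-D3(BJ)/def2-SVP in the gas phase lies 6.7 kcal/mol under the calculated value.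

Zero-point energy is the vibrational energy that a molecule keeps even at absolute zero. With that term included, the step shows a barrier in electronic energy with zero-point energy above the reactant at its lowest located minimum at ωB97M-V/def2-TZVP//B3LYP-D3(BJ)/def2-SVP in the gas phase that comes to 36.3 kcal/mol. Enthalpy brings a barrier in enthalpy above the reactant at its lowest located minimum at ωB97M-V/def2-TZVP//B3LYP-D3(BJ)/def2-SVP in the gas phase that comes to 36.6 kcal/mol. Free energy comes next, with a barrier in free energy (harmonic, 1 atm) above the reactant at its lowest located minimum at ωB97M-V/def2-TZVP//B3LYP-D3(BJ)/def2-SVP in the gas phase that comes to 35.9 kcal/mol. The low modes then get their own treatment, which gives a barrier in free energy (low modes after Grimme, 1 atm) above the reactant at its lowest located minimum at ωB97M-V/def2-TZVP//B3LYP-D3(BJ)/def2-SVP in the gas phase that comes to 36.1 kcal/mol. The standard state is the last thing to change, and here the harmonic treatment has a barrier in free energy (harmonic, 1 M) above the reactant at its lowest located minimum at ωB97M-V/def2-TZVP//B3LYP-D3(BJ)/def2-SVP in the gas phase that comes to 35.9 kcal/mol. The final entry in this series is a barrier in free energy (low modes after Grimme, 1 M) above the reactant at its lowest located minimum at ωB97M-V/def2-TZVP//B3LYP-D3(BJ)/def2-SVP in the gas phase that comes to 36.1 kcal/mol.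

The same structures can also be scored with other functionals. On the geometries optimised at B3LYP-D3(BJ)/def2-SVP, the saddle point's and those of the minima on both sides, the barrier in electronic energy above the reactant at its lowest located minimum in the gas phase comes to 35.7 kcal/mol at B3LYP-D3(BJ)/def2-SVP, 34.7 kcal/mol at B3LYP/6-31G(d), 36.3 kcal/mol at M06-2X/6-311+G(d,p) and 38.7 kcal/mol at ωB97M-V/def2-TZVP. Set against B3LYP-D3(BJ)/def2-SVP, M06-2X/6-311+G(d,p)//B3LYP-D3(BJ)/def2-SVP moves the barrier, counted from the reactant at its lowest located minimum, by 0.6 kcal/mol, which counts as about the same, both in electronic energy in the gas phase.

Solvent comes last. Going from the gas phase to a conductor-like polarizable continuum model of acetonitrile at B3LYP-D3(BJ)/def2-SVP, in electronic energy, moves the barrier, counted from the reactant at its lowest located minimum, by 0.3 kcal/mol, which counts as about the same. Next, going from the gas phase to the SMD (solvation model based on density) continuum model of acetonitrile at B3LYP-D3(BJ)/def2-SVP, in electronic energy, raises the barrier, counted from the reactant at its lowest located minimum, by 1.6 kcal/mol. For the second solvent, going from the gas phase to a conductor-like polarizable continuum model of toluene at B3LYP-D3(BJ)/def2-SVP, in electronic energy, moves the barrier, counted from the reactant at its lowest located minimum, by 0.3 kcal/mol, which counts as about the same. Finally, going from the gas phase to the SMD (solvation model based on density) continuum model of toluene at B3LYP-D3(BJ)/def2-SVP, in electronic energy, raises the barrier, counted from the reactant at its lowest located minimum, by 1.8 kcal/mol.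

That leaves where the step leads. The path carries a 4.0 kcal/mol reaction energy in electronic energy between the minima at the two ends of the path at ωB97M-V/def2-TZVP//B3LYP-D3(BJ)/def2-SVP in the gas phase. The same path also shows a 5.6 kcal/mol reaction energy in electronic energy between the minima at the two ends of the path at B3LYP-D3(BJ)/def2-SVP in the gas phase. The separated products show a 6.1 kcal/mol reaction energy in electronic energy between the separate, relaxed molecules of the two sides at ωB97M-V/def2-TZVP//B3LYP-D3(BJ)/def2-SVP in the gas phase. The blind forecast of -18.0 kcal/mol for the reaction energy in electronic energy between the separate, relaxed molecules of the two sides at ωB97M-V/def2-TZVP//B3LYP-D3(BJ)/def2-SVP in the gas phase lies 24.1 kcal/mol under the calculated value.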